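Which number is meant when someone quotes "the barrier" of this step, and how high is it?

Begin with what the drawing shows: `C=C/[CH:4]=[C:2](c1ccc(F)cc1)\[CH:9]=[CH:6]/[CH3:8]>>C=C[CH2:4]/[C:2](c1ccc(F)cc1)=[CH:9]\[CH:6]=[CH2:8]`. C2 carries the fluorophenyl ring, C4 next to it carries a vinyl group, and C8 is a methyl carbon at the end of the chain, bonded to C6. The H8-C4 bond forms and the H8-C8 bond breaks. C8-C6 rises to a double bond and C9-C2 rises to a double bond, while C6-C9 drops to a single bond and C2-C4 drops to a single bond.

As drawn, from left to right, this step is a [1,5]-sigmatropic hydrogen shift.

Now think about the cost from the structures alone. The forecaster reasoned that a strong carbon-hydrogen bond at the methyl group must be partly broken before the new one is well formed. It reasoned that the hydrogen must be carried over a fairly long arc. The forecaster expected some stabilisation from the cyclic array of electrons. It expected further help from the fluorophenyl ring and the vinyl group, which it thought should delocalise the partial radical or charge character on C2 and C4, but it was mistaken about C2, a nodal position of the pentadienyl unit with little such character for the ring to delocalise. The forecaster judged that the barrier should sit a little below that of an unsubstituted chain with a methyl end. For the reaction energy, the forecaster reasoned that one unit of conjugation would be lost. It reasoned that an internal double bond would give way to a terminal one. Both changes should cost energy, so the step should run uphill.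

Now we can turn to the calculation. Energies are given in electronic energy at ωB97M-V/def2-TZVP//B3LYP-D3(BJ)/def2-SVP in the gas phase, unless something else is named, and a barrier is counted from the reactant at its lowest located minimum. On that footing the calculation finds a 40.3 kcal/mol barrier in electronic energy above the reactant at its lowest located minimum at ωB97M-V/def2-TZVP//B3LYP-D3(BJ)/def2-SVP in the gas phase. The blind forecast of 33.0 kcal/mol for the barrier in electronic energy above the reactant at its lowest located minimum at ωB97M-V/def2-TZVP//B3LYP-D3(BJ)/def2-SVP in the gas phase came out 7.3 kcal/mol too low.

That is the starting figure for your question, and the other figures for this saddle point differ in what is counted. Take the kinds of energy one at a time. The first correction brings us to a 37.3 kcal/mol barrier in electronic energy with zero-point energy above the reactant at its lowest located minimum at ωB97M-V/def2-TZVP//B3LYP-D3(BJ)/def2-SVP in the gas phase.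

The enthalpy of activation is the difference in heat content between the saddle point and the reactant, with vibrational and thermal energy included at constant pressure. Here the saddle point stands at a 36.6 kcal/mol barrier in enthalpy above the reactant at its lowest located minimum at ωB97M-V/def2-TZVP//B3LYP-D3(BJ)/def2-SVP in the gas phase.

The next step in the series yields a 38.3 kcal/mol barrier in free energy (harmonic, 1 atm) above the reactant at its lowest located minimum at ωB97M-V/def2-TZVP//B3LYP-D3(BJ)/def2-SVP in the gas phase. The treatment of the low modes gives a 38.2 kcal/mol barrier in free energy (low modes after Grimme, 1 atm) above the reactant at its lowest located minimum at ωB97M-V/def2-TZVP//B3LYP-D3(BJ)/def2-SVP in the gas phase. The standard state comes at the end of this series, with a 38.3 kcal/mol barrier in free energy (harmonic, 1 M) above the reactant at its lowest located minimum at ωB97M-V/def2-TZVP//B3LYP-D3(BJ)/def2-SVP in the gas phase and a 38.2 kcal/mol barrier in free energy (low modes after Grimme, 1 M) above the reactant at its lowest located minimum at ωB97M-V/def2-TZVP//B3LYP-D3(BJ)/def2-SVP in the gas phase.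

Now keep the geometries as they are and change the method. With the saddle point and the minima on both sides kept as optimised at B3LYP-D3(BJ)/def2-SVP, the barrier in electronic energy above the reactant at its lowest located minimum in the gas phase comes to 37.3 kcal/mol at B3LYP-D3(BJ)/def2-SVP, 40.3 kcal/mol at M06-2X/6-31G(d), 40.6 kcal/mol at M06-2X/def2-TZVP, 39.9 kcal/mol at ωB97X-D/6-311+G(d,p) and 40.3 kcal/mol at ωB97M-V/def2-TZVP. Each of these can also be set against the level of the geometries. To begin with, in electronic energy in the gas phase, the change from B3LYP-D3(BJ)/def2-SVP to M06-2X/6-31G(d)//B3LYP-D3(BJ)/def2-SVP raises the barrier, counted from the reactant at its lowest located minimum, by 2.9 kcal/mol. Next, in electronic energy in the gas phase, the change from B3LYP-D3(BJ)/def2-SVP to M06-2X/def2-TZVP//B3LYP-D3(BJ)/def2-SVP raises the barrier, counted from the reactant at its lowest located minimum, by 3.2 kcal/mol. Then, in electronic energy in the gas phase, the change from B3LYP-D3(BJ)/def2-SVP to ωB97X-D/6-311+G(d,p)//B3LYP-D3(BJ)/def2-SVP raises the barrier, counted from the reactant at its lowest located minimum, by 2.6 kcal/mol.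

Finally, where does the step lead? The path ends with a 1.7 kcal/mol reaction energy in electronic energy between the minima at the two ends of the path at ωB97M-V/def2-TZVP//B3LYP-D3(BJ)/def2-SVP in the gas phase. The geometry's own method has a 3.2 kcal/mol reaction energy in electronic energy between the minima at the two ends of the path at B3LYP-D3(BJ)/def2-SVP in the gas phase. The two molecules show a 4.1 kcal/mol reaction energy in electronic energy between the separate, relaxed molecules of the two sides at ωB97M-V/def2-TZVP//B3LYP-D3(BJ)/def2-SVP in the gas phase. The blind forecast of 6.0 kcal/mol for the reaction energy in electronic energy between the separate, relaxed molecules of the two sides at ωB97M-V/def2-TZVP//B3LYP-D3(BJ)/def2-SVP in the gas phase came out 1.9 kcal/mol too high, which counts as a hit.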